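The question: what does "the barrier" of this step mean, and which numbers can be quoted for one and the same saddle point?

The step as drawn is `C[Si](C)(C)[C@@H:8]1[C:4](=O)[CH:1]=[C:3]1C(F)(F)F>>C[Si](C)(C)/[CH:8]=[C:3](\C(F)(F)F)[CH:1]=[C:4]=O`. The reactant is a four-membered ring of carbon atoms. C8 carries the trimethylsilyl group and one hydrogen, and it is bonded to the carbonyl carbon C4. C3, the other ring neighbour of C8, carries the trifluoromethyl group. C1 carries one hydrogen, is bonded to C4 and is joined to C3 by the ring's double bond. Comparing the two sides of the drawing, C4-C8 breaks and the ring is gone. C3-C8 rises to a double bond, C1-C3 drops to a single bond, and C4-C1 rises to a double bond. The trimethylsilyl group stays on C8 and the trifluoromethyl group stays on C3. As drawn, from left to right, this step is an electrocyclic ring opening of a cyclobutenone to a vinylketene.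

Three things are open. How high does the saddle point stand? From which point is that height counted? What becomes of the number when the same structures are taken to other levels of theory?

An answer needs a convention: what follows is electronic energy at ωB97M-V/def2-TZVP on geometries from B3LYP-D3(BJ)/def2-SVP in the gas phase wherever nothing else is named, with each barrier counted from the reactant at its lowest located minimum. On that count the step faces a barrier of 28.9 kcal/mol in electronic energy above the reactant at its lowest located minimum at ωB97M-V/def2-TZVP//B3LYP-D3(BJ)/def2-SVP in the gas phase.

One molecule reacts here, so the count starts from a structure of that molecule. The minimum at the reactant end of the path is a starting point of its own, and from it the calculation has a barrier of 28.9 kcal/mol in electronic energy above the minimum at the reactant end of the path at ωB97M-V/def2-TZVP//B3LYP-D3(BJ)/def2-SVP in the gas phase.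

The next thing to vary is the level of theory, with the geometries kept as they are. On the geometries optimised at B3LYP-D3(BJ)/def2-SVP, the saddle point's and those of the minima on both sides, the barrier in electronic energy above the reactant at its lowest located minimum in the gas phase comes to 25.5 kcal/mol at B3LYP-D3(BJ)/def2-SVP, 25.7 kcal/mol at B3LYP/6-31G(d), 28.4 kcal/mol at M06-2X/6-311+G(d,p) and 28.9 kcal/mol at ωB97M-V/def2-TZVP. How far does the number move in each case? Going from B3LYP-D3(BJ)/def2-SVP to B3LYP/6-31G(d)//B3LYP-D3(BJ)/def2-SVP, in electronic energy in the gas phase, moves the barrier, counted from the reactant at its lowest located minimum, by 0.2 kcal/mol, which counts as about the same. Going from B3LYP-D3(BJ)/def2-SVP to M06-2X/6-311+G(d,p)//B3LYP-D3(BJ)/def2-SVP, in electronic energy in the gas phase, raises the barrier, counted from the reactant at its lowest located minimum, by 2.9 kcal/mol.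

Where does the step lead? The step has a reaction energy in electronic energy between the minima at the two ends of the path at B3LYP-D3(BJ)/def2-SVP in the gas phase that comes to -2.5 kcal/mol. The path has a reaction energy in electronic energy between the minima at the two ends of the path at ωB97M-V/def2-TZVP//B3LYP-D3(BJ)/def2-SVP in the gas phase that comes to -0.7 kcal/mol.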